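`CC(C)(c1ccco1)[CH:7]=[O+:2][BH-:1](C)C`

A: Start at the boron. B1 carries two methyl groups and the hydrogen H1, and its fourth bond goes to O2. O2 is double-bonded to C7, and C7 carries one hydrogen of its own and a carbon bearing two methyl groups and a furan ring. The step as drawn is `CC(C)(c1ccco1)[CH:7]=[O+:2][BH-:1](C)C>>CC(C)(c1ccco1)[CH2:7][O:2][B:1](C)C`.

B: Where do the formal charges stand on the left?

A: B1 bears the minus charge and O2 the plus charge. On the right both atoms are neutral, and B1 holds just its two methyl groups and O2.

B: What has to happen at the bonds?

A: H1 leaves the boron and lands on the carbon: the B1-H1 bond breaks and the new H1-C7 bond forms. C7-O2 drops to a single bond. B1-O2 is drawn single on both sides.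

B: How far apart are the two ends of that transfer in the drawing?

A: H1 starts on B1 and ends on C7, and these two atoms are linked through O2, so the hydrogen travels within a chain of three atoms.

B: Does a second molecule take part?

A: None appears in the drawing: the left side and the right side are one species each, made of the same atoms.

B: And the groups next to C7?

A: The neighbouring carbon carries no hydrogen; its four bonds go to C7, the two methyl groups and the furan ring. That five-membered ring, with its one oxygen, is drawn the same on both sides. C7 ends with two hydrogens and O2 and that neighbouring carbon.

B: How high is the barrier to this transfer?

A: Energies are electronic, at B3LYP-D3(BJ)/def2-SVP; the barrier is counted from the minimum at the reactant end of the path; each number in a solvent rests on single points at the gas-phase geometries and is set against the gas phase; 0.5 kcal/mol or less counts as about the same. The calculation finds a barrier of 12.5 kcal/mol in the gas phase.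

B: With the conductor-like model, acetonitrile raises the barrier by 2.3 kcal/mol; toluene raises it by 1.3 kcal/mol.

A: With SMD, acetonitrile raises the barrier by 3.0 kcal/mol; toluene raises it by 1.5 kcal/mol.

B: Between the conductor-like model and SMD the barrier differs most for acetonitrile: by 0.7 kcal/mol, SMD's being the higher.

A: The charges are IAO charges.

B: The named atoms are the boron B1, the oxygen O2, the transferring hydrogen H1 and the carbon C7, and at them the B1-H1 bond breaks, H1-C7 forms and C7-O2 drops to a single bond.

A: The named atoms bear 0.20 e more charge, whatever its sign, at the transition state than at the reactant end of the path. Take 100 steps computed alike whose named atoms bear over 0.10 e more charge, signs aside, at the transition state: acetonitrile in the conductor-like model lowers the barrier in 62 of them, leaves it about the same in 21 and raises it in 17; this step is among the 17 with the higher barrier; in SMD acetonitrile raises this step's barrier.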